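Look at the reactant `C[C:2](=[C:6](C)[CH3:3])[N:9](C)C` before anything else. What sits on the reacting atoms? C2 and C6 are the two carbons of a double bond. C2 carries a methyl group and the dimethylamino nitrogen N9. C6 carries two methyl groups, and one of them is C3. The products are `C[N:9](C)[CH3:3]` and `C[C:2]#[C:6]C`.

Which bonds have to change? C3-C6 breaks, N9-C2 breaks, and C3-N9 forms. C2, C6, C3 and N9 make up a ring of four atoms at the transition state. In the product C3 is bonded to N9, and C2 and C6 are the two carbons of a triple bond.

What would you say from the structures alone? A forecaster who saw no number reasoned that a methyl group handed over within a ring of four atoms should be awkward. It argued that the two partial bonds to the methyl carbon would be bent away from a straight line and that the overlap would be poor. It thought that an alkyl group would be harder to shift than a hydrogen, and it judged that the product side should lie above the reactant. The forecaster therefore expected a very high barrier. On geometry, it pictured the methyl group roughly between its two partners, with its old bond to carbon expected to be stretched beyond a normal single bond. It reasoned that the methyl would take on cationic character and that the amine would then pull electron density away. The forecaster concluded that the bond from nitrogen to C2 should loosen early, helped by the developing triple bond, and that it would be the longer and the further changed of the two breaking bonds.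

Now the saddle point itself. How long are the three bonds there? The calculation gives lengths of 2.01 Å for C3-N9 and 2.38 Å for C3-C6 and 1.46 Å for N9-C2 at the transition state. On the methyl's old bond: the forecast of 2.05 Å for C3-C6 is 0.33 Å shorter than the calculated value. On the bond from nitrogen to the alkene carbon: the forecast of 2.15 Å for N9-C2 is 0.69 Å longer than the calculated value.

How far has each bond changed? A word on the measure: the bond orders are of Wiberg's kind, in the IAO basis and the charges are IAO charges, at B3LYP-D3(BJ)/def2-SVP on the data set's geometries. The calculation finds that C3-C6 has made 56% of its change in bond order at the transition state, that C3-N9 has made 44% of its change in bond order, and that N9-C2 has made 12% of its change in bond order. On the two breaking bonds: the blind forecast that N9-C2 would be further along than C3-C6 at the transition state does not hold: at the transition state, C3-C6 is further along than N9-C2. You can see this in the bond orders themselves: the bond order of N9-C2 at the transition state, 0.92, is larger than that of C3-C6, 0.45. And the new bond against the nitrogen's old one? At the transition state, N9-C2 is less advanced than C3-N9. The bond between the two alkene carbons appears as C2-C6 with a bond order of 1.90 at the transition state. The spread among the bonds is caught in a synchronicity of 0.67 at the transition state.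

Which side does the saddle point look like? On average the three forming and breaking bonds stand at 38% of their change in bond order at the transition state, and this is an early transition state.

Did the methyl carbon turn out positive at this geometry? The calculation gives a charge of -0.32 e on C3 at the transition state and a charge of -0.06 e on N9.

Only now do you need energies, and the convention comes with them: the level is B3LYP-D3/TZVP in the gas phase and the energies are given in electronic energy, unless something else is named; a barrier is counted from the reactant as the data set optimised it on its own. The energies are the RGD1 data set's own, at B3LYP-D3/TZVP; the set assigned the saddle point to this reaction with a trained classifier and reports no path followed from it at a DFT level; bond orders and charges are ours, at B3LYP-D3(BJ)/def2-SVP on the data set's geometries. How high is the climb? The calculation gives a barrier in electronic energy at B3LYP-D3/TZVP in the gas phase (above the reactant as the data set optimised it on its own) that comes to 98.1 kcal/mol. On that height: the blind forecast of 78.0 kcal/mol for the barrier in electronic energy at B3LYP-D3/TZVP in the gas phase (above the reactant as the data set optimised it on its own) lies 20.1 kcal/mol under the calculated value. How do the two sides compare? The calculation gives a reaction energy of 31.3 kcal/mol in electronic energy at B3LYP-D3/TZVP in the gas phase (between the molecules of the two sides, each as the data set optimised it on its own). And for the way back, amine and alkyne face a reverse barrier of 66.8 kcal/mol in electronic energy at B3LYP-D3/TZVP in the gas phase (above the separate products, each as the data set optimised it on its own).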